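How high is the barrier for this turn? Begin with the drawing: `[c:5]1(ccc2[nH]c(nc2c1)-c1ccc(cc1)NC(c1ccccc1Cl)=O)[NH:4][C:7](=[O:2])[C:6]1([CH3:3])CC1`. Your eye goes to the moving part, C7-N4, which joins the carbonyl carbon C7 to N4. No bond forms or breaks: this is a rotation about the carbon-nitrogen bond in an N-aryl amide. On N4 you find H4 and C5, a carbon of the benzimidazole's fused benzene ring; on C7 you find O2 and C6, a cyclopropane carbon that also carries the methyl C3. Behind both energies and geometries stands OrbMol v2, a neural network potential.

A forecaster went first, with a note on the starting form, the drawing and the kind of step, and no number. It read the outset as the less common amide form, with H4 on the O2 side and the aryl carbon C5 next to the crowded quaternary carbon C6, where the ring system had to twist out of the amide plane and give up some overlap between the nitrogen lone pair and the aromatic ring. The finish looked like the usual form, with the small H4 facing C6, the aryl ring free to lie almost flat and an ortho hydrogen able to touch O2 weakly, so the forecaster judged it clearly lower, by the gain of an ordinary anilide plus a further amount for the bulky acyl group. At the top it pictured the overlap between the nitrogen lone pair and the carbonyl broken and the nitrogen pyramidalized. It began from the barrier of a gas-phase anilide counted from its stable form, where the aryl group already competes for the lone pair, then trimmed that for the bulky group and the cyclopropane's donation into the carbonyl, and trimmed it again for starting from the strained form. It also judged that the C7-N4 axis would stretch at the top to almost a single bond.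

What does the calculation give? H4 and C5 trade places: H4 is on the side of O2 at the outset, C5 at the finish. The torsion angle O2-C7-N4-H4 passes from about 0° through 69° at the top to about 180°. At the outset the torsion O2-C7-N4-C5 is about -155°, at the top -59°, at the finish about 0°. At the top both groups on N4 lean toward O2, one on each face of the carbonyl plane. OrbMol v2 aims to copy ωB97M-V with def2-TZVPD. What of the moving bond? C7-N4 is 1.45 Å at the top, against 1.37 Å at the outset and 1.36 Å at the finish. The forecast of 1.44 Å for the axis at the transition state proved 0.01 Å too short. At the outset the angle sum at N4 is 357°, at the top about 335°, at the finish 360°. At the outset C7-O2 is 1.22 Å, at the top 1.20 Å, at the finish 1.22 Å, and C7-C6 moves from 1.51 Å through 1.49 Å at the top to 1.50 Å. A turn about C6-C7 comes with the motion: at the outset the torsion angle C3-C6-C7-O2 is about -145°, at the top 180°, at the finish about 180°. N4-C5 turns as well on the way. Now return to the question you began with. Counting starts at the starting form, in gas-phase electronic energy. You face a climb of 12.2 kcal/mol to the saddle point. The path began from a single initial conformer. On the barrier the forecaster offered 12.0 kcal/mol, which is 0.2 kcal/mol too low. Does the bond have another way round? Only one of the two ways over the top was followed. Counted from the start, the final form is 3.7 kcal/mol lower, leaving 15.9 kcal/mol for the reverse step. For the end minus the start the guess was -5.0 kcal/mol, 1.3 kcal/mol too low.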